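`F[C:3]F.C[C:2](C)=[CH:5]C(F)(F)F`

Which bonds have to be made and which broken among C2, C3 and C5? Take the reaction as drawn: `F[C:3]F.C[C:2](C)=[CH:5]C(F)(F)F>>C[C:2]1(C)[C:3](F)(F)[C@H:5]1C(F)(F)F`. As drawn, from left to right, this step is an addition of a singlet carbene to an alkene (cyclopropanation). On the left you have two molecules. The carbene `F[C:3]F` is a single carbon, C3, carrying two fluorine atoms and no other substituent. The alkene `C[C:2](C)=[CH:5]C(F)(F)F` has its double bond between C2 and C5. What sits on those two carbons? C2 bears two methyl groups, and C5 bears one hydrogen and a trifluoromethyl group. On the right you have one molecule, `C[C:2]1(C)[C@H:5](C(F)(F)F)[C:3]1(F)F`, with a ring of three carbons: C2, C3 and C5. Which bonds are new? C3-C2 forms, and C3-C5 forms. And what is gone? No bond breaks outright, as you can see from the drawing: C2-C5 drops to a single bond. Now count neighbours. C3 has two on the left and four on the right, while C2 and C5 each have three on the left and four on the right. The product is also drawn with a defined configuration at C5. Both levels are run on one set of geometries, from B3LYP-D3(BJ)/def2-SVP; the energies are electronic, in the gas phase; by reaction energy is meant the difference between the separate, relaxed molecules of the two sides. This step's reaction energy is -54.3 kcal/mol at B3LYP-D3(BJ)/def2-SVP and -47.7 kcal/mol at ωB97M-V/def2-TZVP, a shift of +6.6 kcal/mol. Within the class, over 153 counted steps, shifts run from +3.3 kcal/mol to +5.7 kcal/mol in eight cases of ten, with a median of +5.1 kcal/mol; this step is among those counted and lies over that span. Given a further step of the class, the reaction energy at ωB97M-V/def2-TZVP is estimated as the one at B3LYP-D3(BJ)/def2-SVP plus 5.1 kcal/mol; 1.8 kcal/mol is the margin, as far as that span reaches from the median; what the margin covers is the shift's spread among the counted steps, not the error of either level. This step by the rule: -54.3 kcal/mol plus 5.1 kcal/mol comes to -49.2 kcal/mol; the value computed at ωB97M-V/def2-TZVP is -47.7 kcal/mol, 1.5 kcal/mol away, inside the margin; taken over unchanged, the value at B3LYP-D3(BJ)/def2-SVP would lie 6.6 kcal/mol from the one at ωB97M-V/def2-TZVP; a step beyond the span's end nearer the median can still lie inside the margin, which is the span's longer side.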